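Exam question: trace the step below along its path, from the reactant end to the product end, and state how the bonds change on the way.

Answer. The step as drawn is `N#C[C:3]#[N+:1][O-:5].CS[C:6]1=[CH:4]C(=O)C=CC1=O>>CS[C@@:6]12C(=O)C=CC(=O)[C@@H:4]1[O:5][N:1]=[C:3]2C#N`. At the reactant end stand two separate molecules, `N#C[C:3]#[N+:1][O-:5]` and `CS[C:6]1=[CH:4]C(=O)C=CC1=O`. In the first, C3 carries the cyano group and is joined by a triple bond to N1; N1 bears a formal positive charge and is joined by a single bond to O5, which bears a formal negative charge. The second is a six-membered ring with two carbonyl groups. C6 carries the methylthio group and C4 carries a hydrogen, and the two are joined by a ring double bond. Each of them has a carbonyl carbon as its other ring neighbour. The ring holds a second double bond, between the two remaining carbons, and the drawing keeps it unchanged.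

Comparing the two sides of the drawing, two bonds must form: C3-C6 and O5-C4. C3 keeps its cyano group and is doubly bonded to N1 on the right, so C3-N1 goes from triple to double. C6-C4 drops to a single bond. N1 and O5 stay joined, so the drawn product `CS[C@@:6]12C(=O)C=CC(=O)[C@@H:4]1[O:5][N:1]=[C:3]2C#N` holds a five-membered ring of C3, N1, O5, C4 and C6, which shares C6-C4 with the six-membered ring. C6 keeps the methylthio group and C4 keeps its hydrogen.

The step drawn here, read from left to right, is a 1,3-dipolar cycloaddition of a nitrile oxide to an alkene.

For the path itself, two conventions apply. Here the level is B3LYP-D3(BJ)/def2-SVP in the gas phase, energies are told in electronic energy and a barrier is measured from the complex of the two partners, save where something else is named. The bond orders are of Wiberg's kind, in the IAO basis.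

The pairs to read are C3 with C6 and O5 with C4: once 24% of the stretch of the path in which the bonds change lies behind, the electronic energy at B3LYP-D3(BJ)/def2-SVP in the gas phase has come to 19.1 kcal/mol above the complex of the two partners; C3-C6 measures 2.28 Å (bond order 0.19), O5-C4 measures 2.31 Å (0.16).

Where does the transition state lie in that stretch? 36% of the stretch of the path in which the bonds change lies before the transition state. How high does it stand? The calculation gives a barrier of 20.6 kcal/mol above the complex of the two partners, in electronic energy at B3LYP-D3(BJ)/def2-SVP in the gas phase. Beside it stands a barrier of 21.9 kcal/mol above the complex of the two partners, in electronic energy at ωB97M-V/def2-TZVP//B3LYP-D3(BJ)/def2-SVP in the gas phase. Is the transition state early or late? Early or late is judged here by the bond orders: on average the two forming bonds have come 32% of their way at the transition state (early under 40%, late over 60%), which makes it early; the place on the way, in per cent of the stretch, is a second measure. The path has a single stage.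

Then C3-C6 and O5-C4 are the bonds to read again: once 76% of the stretch of the path in which the bonds change lies behind, the electronic energy at B3LYP-D3(BJ)/def2-SVP in the gas phase has come to 2.1 kcal/mol above the complex of the two partners; C3-C6 measures 1.68 Å (bond order 0.82), O5-C4 measures 1.87 Å (0.65). At 76% of that stretch the path is not yet at its end: the energy there lies 20.7 kcal/mol above the minimum at the product end of the path. The step as a whole has a reaction energy of -18.6 kcal/mol between the minima at the two ends of the path, in electronic energy at B3LYP-D3(BJ)/def2-SVP in the gas phase. With the geometries unchanged, a better level, ωB97M-V/def2-TZVP, gives this step a reaction energy of -31.6 kcal/mol.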